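Look first at what stays put: every bond, every ring and every group is the same on both sides of this step, and the start and the end are drawn alike.

`C1(C)(C)CCC(C)(C)c2[cH:4][c:9](-[n:3]3[c:7]4c(n[c:8]3C([F:10])(F)F)cc(c[cH:1]4)C(O)=O)[c:2]([O:6]CCCCC)cc12`

On one side sits a benzimidazole with a carboxylic acid on its benzene ring; on the other sits a benzene ring with a pentyloxy chain, fused to a six-membered ring that carries methyl groups. The moving part is N3-C9, the single bond joining the two. What happens here is the passage of two linked aromatic rings through one plane. Which groups flank that bond? Next to the axis, C2 bears an ether oxygen, C4 bears a hydrogen, C8 bears a trifluoromethyl group and C7 belongs to a fused ring. Where do the numbers come from? The origin of the energies and structures is a neural network potential, OrbMol v2.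

The forecaster, given only the drawing and the motion, reasoned that the start had to sit close to square, with the trifluoromethyl group unable to share a plane with either ortho position and the nitrogen's lone pair offering too little reward for flattening. A small tilt off square seemed likely, as the oxygen and the fluorines pushed each other apart a little. The passage in question looked like the kinder of the two, large past small on both sides, yet still costly. The trifluoromethyl group was thought to press hard on H4, which could not bend away freely with the gem-dimethyl carbon of the neighbouring ring buttressing it. H1 had to meet O6 at the same moment, though a weak attraction between them seemed able to soften that contact. The five-membered ring, splaying its substituents outward, promised some relief, and the forecaster pictured the angles at N3 and C9 opening and the rings buckling while the pentyl chain turned aside as a spectator. The verdict was a substantial barrier, ruled by the contact between fluorine and H4.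

Now turn to the calculation. The potential approximates ωB97M-V in def2-TZVPD. Who meets whom on the way through? At the top C8 faces C4 and C7 faces C2. The twist of one ring against the other goes from about 75° at the outset to 12° at the top and to about 70° at the finish. For the twist at the start the forecast was 78°, about 3° too wide. The dihedral angle C8-N3-C9-C2 is -169° at the top. How tight do those contacts get? Where C8 passes C4, F10···H4 closes to 2.02 Å at the top. Where C7 passes C2, the nearest approach is H1···O6 at 2.04 Å. What happens to the framework around the moving bond? At the top N3-C9 stands at 1.46 Å; it is 1.43 Å at the outset and 1.43 Å at the finish. The angle C7-N3-C9 reads 130° at the top, against 126° at the outset and 126° at the finish. And what does all this cost? Numbers mean gas-phase electronic energy, counted from the starting form. The calculation gives a 25.8 kcal/mol barrier. The path began from one initial conformer. The end lies at 0.1 kcal/mol against the start, which counts as level. Only this passage was computed, not the one that brings C8 past C2. The guess for the barrier, 19.0 kcal/mol, was 6.8 kcal/mol too low.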